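The bonds to be made and broken are named by their atom labels in `[NH:5]=[NH+:1][NH-:4].CO[C:3]#[CH:2]>>CO[C:3]1=[CH:2][NH:5][NH:1][NH:4]1`. The step drawn here, read from left to right, is a 1,3-dipolar cycloaddition of an azimine to an alkyne. The azimine is an open chain of three nitrogens, each carrying one hydrogen: N5 is double-bonded to N1, N1 has the formal plus charge, and N4, at the other end, has the formal minus charge. The alkyne has a methoxy group on C3 and a hydrogen on C2. The two bonds to make are N5-C2, to the carbon with the hydrogen, and N4-C3, to the carbon with the methoxy group; no bond has to break outright. N5-N1 drops to a single bond, and C2-C3 drops from a triple to a double bond. The product is a neutral five-membered ring of three nitrogens and two carbons. Each barrier stands above the separated molecules; no structure was relaxed in a solvent model: each such model acts on the gas-phase geometries as they are; the barriers told here are electronic energies, all at B3LYP-D3(BJ)/def2-SVP. For this step a barrier of 10.5 kcal/mol in the gas phase stands beside one of 13.2 kcal/mol in a conductor-like polarizable continuum model of acetonitrile, and the shift is +2.7 kcal/mol. Among the steps counted for the class, 406 in all, the barrier shifts by a median of +3.6 kcal/mol, in eight of ten steps by +1.4 kcal/mol to +5.9 kcal/mol; this step, itself counted, lies within that span. If a further step of this class is in question, to get the barrier in the conductor-like model of acetonitrile, add 3.6 kcal/mol to the one in the gas phase; the margin on that is 2.3 kcal/mol (so far does the span reach from its median); such a margin leaves the continuum model's own error aside; at 2.3 kcal/mol the margin is over half of the median's 3.6 kcal/mol: the rule says which way the barrier shifts rather than how far. Taking this step as the case, 10.5 kcal/mol plus 3.6 kcal/mol is 14.1 kcal/mol, and the calculation in the conductor-like model of acetonitrile has 13.2 kcal/mol, and that leaves 0.9 kcal/mol, inside the margin; with nothing added the gap would be 2.7 kcal/mol.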